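Question: how closely can the barrier of this rearrangement be estimated from its class of reactions, and how does that estimate compare with the calculation?

What can be said about this barrier before anything is computed for this molecule? The start is the drawing. The reactant `C=C(C[CH:3]=[O:6])[CH:1]([NH2:9])[CH2:2]O` carries an aldehyde group, C3 doubly bonded to O6, at one end of a short chain. At the other end stands C1, which bears the amino nitrogen N9 with its hydrogen H9 and the hydroxymethyl carbon C2. The product is `[H]/[N:9]=[CH:1]/C(=C)C[CH:3]([OH:6])[CH2:2]O`. Reading one drawing against the other gives the changes. C3-C2 forms, and O6-H9 forms. C2-C1 breaks, and N9-H9 breaks. C1-N9 rises to a double bond, and C3-O6 drops to a single bond. The hydroxymethyl carbon thus moves from the carbon next to nitrogen to the former aldehyde carbon, while H9 passes from nitrogen to oxygen. The reacting atoms C1, C2, C3, O6, H9 and N9 form a ring of six atoms at the transition state.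

How high is the climb through that ring? On the convention of the energies: barriers are counted from the minimum at the reactant end of the path; unless something else is named they are given in electronic energy, in the gas phase, at ωB97M-V/def2-TZVP//B3LYP-D3(BJ)/def2-SVP. For this molecule the calculation finds a 65.8 kcal/mol barrier in electronic energy above the minimum at the reactant end of the path at ωB97M-V/def2-TZVP//B3LYP-D3(BJ)/def2-SVP in the gas phase. The two ends of the path are separated by a reaction energy of -1.3 kcal/mol in electronic energy between the minima at the two ends of the path at ωB97M-V/def2-TZVP//B3LYP-D3(BJ)/def2-SVP in the gas phase.

What was available beforehand? The members of the class share this much: C3-C2 and O6-H9 form, C2-C1 and N9-H9 break, and C1-N9 and C3-O6 change their bond order, from one reactant molecule, in the RGD1 data set, computed anew at B3LYP-D3(BJ)/def2-SVP. Nothing else is shared by rule. The numbers of the class are counted over 47 of the reactions of this class from the RGD1 data set that we have computed anew, each with a path of our own that joins its two ends. The anchor is a median barrier of the class of 69.4 kcal/mol in electronic energy above the minimum at the reactant end of the path. Toward the bottom of the distribution lies a 10th-percentile barrier of the class of 50.7 kcal/mol. Applied to the present molecule, the class card's estimate of 69.5 kcal/mol for the barrier in electronic energy above the minimum at the reactant end of the path at ωB97M-V/def2-TZVP//B3LYP-D3(BJ)/def2-SVP in the gas phase, made without this reaction, came out 3.7 kcal/mol too high. How reliable is such a figure in general? The count over the same reactions yields a mean absolute error of 12.1 kcal/mol for the card's own estimate of the barrier in electronic energy (the median of the other members), each member left out in turn.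

What remains is the geometry of the saddle point, bond by bond. For the new carbon-carbon bond, the class card's estimate of 1.97 Å for C3-C2 at the transition state, made without this reaction, came out 0.24 Å too short; the optimised structure has a C3-C2 distance of 2.21 Å at the transition state. For the bond that is given up, the class card's estimate of 2.38 Å for C2-C1 at the transition state, made without this reaction, came out 0.09 Å too short, beside a C2-C1 distance of 2.47 Å at the transition state. The transfer of H9 comes next. On the oxygen side, the class card's estimate of 1.57 Å for O6-H9 at the transition state, made without this reaction, came out 0.10 Å too short, and the saddle point itself shows an O6-H9 distance of 1.67 Å at the transition state. On the nitrogen side, the class card's estimate of 1.08 Å for N9-H9 at the transition state, made without this reaction, came out 0.03 Å too long, against an N9-H9 distance of 1.05 Å at the transition state.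

How far has each bond come at that point? Here the bond orders are of Wiberg's kind, in the IAO basis, at B3LYP-D3(BJ)/def2-SVP. Between the two carbon-carbon bonds, at the transition state, C3-C2 is less advanced than C2-C1. Set against the hydrogen transfer, at the transition state, O6-H9 is less advanced than C3-C2, and at the transition state, N9-H9 is less advanced than C3-C2. As to where on the path this geometry lies, the saddle point is early.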